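Bonds to make and break, read off `C[OH:5].[H]/N=[C:6](/C)[C@H:9](N)O>>N[CH2:9]O.[H]/N=[C:6](/C)[O:5]C`: C9-H5 and C6-O5 form, O5-H5 and C9-C6 break. This step is classed by the bonds that change in it: a carbon-hydrogen bond forms, a carbon-oxygen bond forms, a carbon-carbon bond breaks and a hydrogen-oxygen bond breaks; the other members are steps that start from two molecules, taken from a public data set and computed anew, that share this pattern. In the steps of one class the same bonds change and the same ones share an atom; the members have at most 10 non-hydrogen atoms.

Start with the alcohol, methanol, `C[OH:5]`: O5 carries a methyl group and H5, and H5 is the one hydrogen on oxygen here. The other molecule, `[H]/N=[C:6](/C)[C@H:9](N)O`, is a short open chain with no charge and no ring. C6 is an imine carbon: it has a double bond to a nitrogen bearing one hydrogen, a methyl group, and a single bond to C9. C9 is a stereocentre, and besides C6 it carries one hydrogen, an amino group and a hydroxyl group.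

Methanol gets split across the link between the two carbons: its hydrogen H5 goes to C9 and its oxygen O5, methyl group attached, goes to C6. At the saddle point C9, H5, O5 and C6 form a ring of four atoms. Two molecules go in and two come out. New in aminomethanol, `N[CH2:9]O`, is the second hydrogen on C9, which is no longer a stereocentre. New in the other product, `[H]/N=[C:6](/C)[O:5]C`, is the methoxy group on C6, in the place C9 held.

Counted from the separated molecules: electronic energies, gas phase, geometries from B3LYP-D3(BJ)/def2-SVP throughout. 74.7 kcal/mol at B3LYP/def2-SVP, 69.6 kcal/mol at B3LYP-D3(BJ)/def2-SVP: this step's barrier moves by -5.1 kcal/mol between the two. The 69 steps of its class computed alike show -4.2 kcal/mol in the median for that change, eight of ten between -5.2 kcal/mol and -3.4 kcal/mol: this step lies inside that span. What carries over to a next step computed alike is the barrier at B3LYP/def2-SVP plus the class's median, with an allowance of 1.0 kcal/mol, as an estimate of the barrier at B3LYP-D3(BJ)/def2-SVP: eight of ten or more of the counted steps lay inside. With nothing added this step's barriers at B3LYP/def2-SVP and at B3LYP-D3(BJ)/def2-SVP lie 5.1 kcal/mol apart; the class's median added gives a sum of 70.5 kcal/mol, 0.9 kcal/mol away: within the allowance. This step is itself among the 69 steps counted.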